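`CC(C)/[CH:7]=[S+:9]/[O-:1].CN(C)C(=O)[CH:2]=[CH2:5]`

On one side, an isopropyl group sits on C7, which is double-bonded to S9, and S9 in turn bears O1; S9 carries a formal positive charge and O1 a formal negative one. On the other side, a dimethylcarbamoyl group sits on C2 of the double bond C2-C5, and C5 is a methylene end. The two molecules and their product are `CC(C)/[CH:7]=[S+:9]/[O-:1].CN(C)C(=O)[CH:2]=[CH2:5]>>CC(C)[C@@H:7]1[S:9][O:1][CH2:5][C@H:2]1C(=O)N(C)C`. As drawn, from left to right, this step is a 1,3-dipolar cycloaddition of a sulfine (a thiocarbonyl oxide) to an alkene. The new bonds are C7-C2 and O1-C5. C7-S9 drops to a single bond, and C2-C5 drops to a single bond. The product is a ring of five atoms: C7, S9, O1, C5 and C2.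

The saddle point and the minima on both sides were optimised at B3LYP-D3(BJ)/def2-SVP in gas phase, and each further level named here is a single-point energy on those structures. The saddle point is exo, with the amide carbonyl group s-trans to the C2-C5 double bond, and at the saddle the reacting atoms form a ring of five atoms. How high is the barrier to this step, and how far does that number differ from level to level? Energies are given in electronic energy at B3LYP-D3(BJ)/def2-SVP in the gas phase, unless something else is named, and a barrier is counted from the separated molecules. The starting value, from the level of the geometries, is a 5.6 kcal/mol barrier in electronic energy above the separated molecules at B3LYP-D3(BJ)/def2-SVP in the gas phase. The first single point, with another basis set, comes to a 6.3 kcal/mol barrier in electronic energy above the separated molecules at B3LYP-D3(BJ)/6-31G(d)//B3LYP-D3(BJ)/def2-SVP in the gas phase. A change of functional then yields an 11.4 kcal/mol barrier in electronic energy above the separated molecules at M06-2X/6-311+G(d,p)//B3LYP-D3(BJ)/def2-SVP in the gas phase. Another basis set with that functional gives a 17.5 kcal/mol barrier in electronic energy above the separated molecules at M06-2X/def2-TZVP//B3LYP-D3(BJ)/def2-SVP in the gas phase. The series closes with a 20.5 kcal/mol barrier in electronic energy above the separated molecules at ωB97X-D/def2-TZVP//B3LYP-D3(BJ)/def2-SVP in the gas phase.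

What does the whole step come to, from the separate molecules to the ring? The answers run through the levels in the same order. The series opens with a reaction energy in electronic energy between the separate, relaxed molecules of the two sides at B3LYP-D3(BJ)/def2-SVP in the gas phase that comes to -45.3 kcal/mol. Beside it stands a reaction energy in electronic energy between the separate, relaxed molecules of the two sides at B3LYP-D3(BJ)/6-31G(d)//B3LYP-D3(BJ)/def2-SVP in the gas phase that comes to -43.9 kcal/mol. The next single point yields a reaction energy in electronic energy between the separate, relaxed molecules of the two sides at M06-2X/6-311+G(d,p)//B3LYP-D3(BJ)/def2-SVP in the gas phase that comes to -47.6 kcal/mol. After it comes a reaction energy in electronic energy between the separate, relaxed molecules of the two sides at M06-2X/def2-TZVP//B3LYP-D3(BJ)/def2-SVP in the gas phase that comes to -37.1 kcal/mol. The last entry is a reaction energy in electronic energy between the separate, relaxed molecules of the two sides at ωB97X-D/def2-TZVP//B3LYP-D3(BJ)/def2-SVP in the gas phase that comes to -33.2 kcal/mol.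

How large is each shift of the barrier against the level of the geometries? For the first single point, in electronic energy in the gas phase, the change from B3LYP-D3(BJ)/def2-SVP to B3LYP-D3(BJ)/6-31G(d)//B3LYP-D3(BJ)/def2-SVP moves the barrier, counted from the separated molecules, by 0.7 kcal/mol, which counts as about the same. For the next one, in electronic energy in the gas phase, the change from B3LYP-D3(BJ)/def2-SVP to M06-2X/6-311+G(d,p)//B3LYP-D3(BJ)/def2-SVP raises the barrier, counted from the separated molecules, by 5.8 kcal/mol. Then, in electronic energy in the gas phase, the change from B3LYP-D3(BJ)/def2-SVP to M06-2X/def2-TZVP//B3LYP-D3(BJ)/def2-SVP raises the barrier, counted from the separated molecules, by 11.9 kcal/mol. Finally, in electronic energy in the gas phase, the change from B3LYP-D3(BJ)/def2-SVP to ωB97X-D/def2-TZVP//B3LYP-D3(BJ)/def2-SVP raises the barrier, counted from the separated molecules, by 14.9 kcal/mol.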